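In `N[C:7](=O)[OH:3]` the carbon C7 carries an amino group, a carbonyl oxygen and the hydroxyl oxygen O3. In `O/[CH:5]=[CH:2]\O` the two carbons C5 and C2 are joined by a double bond as drawn, and each bears one hydroxyl group and one hydrogen. The product `N[C:7](=O)[CH:5](O)[CH:2](O)[OH:3]` tells what has to happen between them. C7-C5 forms and O3-C2 forms, while C7-O3 breaks; the hydroxyl group on O3 thus leaves the carbamoyl carbon and ends on C2, which then holds two hydroxyl groups. C2-C5 drops to a single bond. At the saddle point the reacting atoms C7, O3, C2 and C5 form a ring of four atoms. The saddle point and the minima on both sides of it were optimised at B3LYP-D3(BJ)/def2-SVP in the gas phase; every other level enters as a single point on those geometries.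

Two things are open. How high is the climb into this ring? And by how much does the number move when the level is changed while the structures stay as they are?

A convention is needed before any energy appears: unless something else is named, an energy here is an electronic energy at B3LYP-D3(BJ)/def2-SVP in the gas phase, and a barrier is counted from the separated molecules.

The shifts come ahead of the barriers themselves. For the dispersion-free relative of the geometry's own level, going from B3LYP-D3(BJ)/def2-SVP to B3LYP/def2-SVP//B3LYP-D3(BJ)/def2-SVP, in electronic energy in the gas phase, raises the barrier, counted from the separated molecules, by 5.4 kcal/mol. For the remaining level, going from B3LYP-D3(BJ)/def2-SVP to M06-2X/def2-TZVP//B3LYP-D3(BJ)/def2-SVP, in electronic energy in the gas phase, raises the barrier, counted from the separated molecules, by 7.9 kcal/mol.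

What is shown by these values concerns this saddle point and these three levels alone, and no ranking among them is offered. As for the barriers, in the same order of levels, the barrier in electronic energy above the separated molecules in the gas phase, always with the saddle point and the minima on both sides as optimised at B3LYP-D3(BJ)/def2-SVP, comes to 35.7 kcal/mol at B3LYP-D3(BJ)/def2-SVP, 41.0 kcal/mol at B3LYP/def2-SVP and 43.6 kcal/mol at M06-2X/def2-TZVP.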